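How far can the median barrier of a class stand in for the barrier of one reaction that belongs to it? The question is taken up with a transannular ring closure, `N[c:1]1[cH:3][c:7](O)[nH][cH:5]1>>N[C:1]1=[CH:3][C@:7]2(O)N[C@H:5]12`. The reactant `N[c:1]1[cH:5][nH][c:7](O)[cH:3]1` is a five-membered ring built from one nitrogen and four carbons; C1 bears an amino group, C7 a hydroxyl group, and C3 lies between them. C5 is bonded to C1 and to the ring nitrogen, and the same nitrogen is bonded to C7. In the product `N[C:1]1=[CH:3][C@:7]2(O)N[C@H:5]12` the two carbons that flank the nitrogen are joined: C7-C5 forms. With the nitrogen this new bond closes a three-membered ring, and with C1 and C3 it closes a four-membered one, so the product is bicyclic. In the drawn product the one remaining double bond lies between C1 and C3, while C7 and C5 have become saturated carbons. No bond of the drawing is broken.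

By what is such a step sorted with others? The members of the class share this much: C7-C5 forms, and C7-C3 and C1-C3 and C1-C5 change their bond order, from one reactant molecule, in the RGD1 data set, computed anew at B3LYP-D3(BJ)/def2-SVP. Nothing else is shared by rule. The numbers of the class are counted over the 37 reactions of this class from the RGD1 data set that we have computed anew, each with a path of our own that joins its two ends. An energy needs a convention, and here the level is ωB97M-V/def2-TZVP//B3LYP-D3(BJ)/def2-SVP in the gas phase and the energies are given in electronic energy, unless something else is named; a barrier is counted from the minimum at the reactant end of the path. Over those reactions the calculations yield a median barrier of the class of 84.2 kcal/mol in electronic energy above the minimum at the reactant end of the path. This median is the anchor; it is not this reaction's barrier. Toward the upper end of the distribution stands a 90th-percentile barrier of the class of 96.4 kcal/mol. The products of these steps are placed by a median reaction energy of the class of 66.3 kcal/mol in electronic energy.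

What does the card say for the present case when the case itself is kept out of the count? In the test, the class card's estimate of 84.4 kcal/mol for the barrier in electronic energy above the minimum at the reactant end of the path at ωB97M-V/def2-TZVP//B3LYP-D3(BJ)/def2-SVP in the gas phase, made without this reaction, came out 3.4 kcal/mol too high. How reliable is this way of estimating across the set? The check gives a mean absolute error of 6.6 kcal/mol for the card's own estimate of the barrier in electronic energy (the median of the other members), each member left out in turn. As a count, for 16% of the members the left-out estimate lies within two kcal/mol of the calculated barrier.

Now the reaction's own path. For the closure of the bicycle the calculation finds an 81.0 kcal/mol barrier in electronic energy above the minimum at the reactant end of the path at ωB97M-V/def2-TZVP//B3LYP-D3(BJ)/def2-SVP in the gas phase. The bicyclic product is reached with a reaction energy of 64.4 kcal/mol in electronic energy between the minima at the two ends of the path at ωB97M-V/def2-TZVP//B3LYP-D3(BJ)/def2-SVP in the gas phase. As for the place of the summit along the path, the saddle point is central.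

How long is the forming bond at the summit, and can the card tell that as well? The reacting atoms there, C7, C3, C1 and C5, form the four-membered ring, closed by the new bond; the same bond closes a ring of three atoms, made of C7, C5 and the spectator ring nitrogen. The collected saddle points show a median C7-C5 length of 1.88 Å at the transition states of the class and a 10th-percentile C7-C5 length of 1.85 Å. For this reaction, the class card's estimate of 1.89 Å for C7-C5 at the transition state, made without this reaction, came out 0.01 Å too long. The optimised saddle point itself has C7-C5 measuring 1.88 Å at the transition state.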